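How far along its path does the saddle point lie when this ring gives off dinitrogen, and does the step go with the others of its class?

Let us begin at the reactant end of the path, where every bond still stands as drawn, and take the structures slowly. The reaction, with labels on the reacting atoms, runs `CC(C)O[C:3]1=[C:9](Cl)[CH2:8][N:1]=[N:2][CH2:6]1>>CC(C)O[C:3]([C:9](Cl)=[CH2:8])=[CH2:6].[N:1]#[N:2]`. The step drawn here, read from left to right, is a retro-Diels-Alder loss of dinitrogen from a 3,6-dihydropyridazine to a diene.

Walk round the reactant. It is one six-membered ring, and going round it you meet C3, C9, C8, N1, N2 and C6, and then C3 again. C3 and C9 are joined by the ring's carbon-carbon double bond. N1 and N2 are joined by its nitrogen-nitrogen double bond. Between these two double bonds stand two methylene carbons, one on each side: C8 links C9 to N1, and C6 links C3 to N2.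

Now the groups. C3 carries an isopropoxy group, bound through its oxygen. C9 carries a chlorine atom. These two ring carbons are neighbours, so the two groups stand on adjacent atoms, one at each end of the carbon-carbon double bond. C8 and C6 carry hydrogens beyond their ring neighbours. N1 and N2 carry no group at all.

Next, read across the arrow, one bond at a time. C8-N1 breaks. C6-N2 breaks. Those are the two bonds that break, and each of them ties a methylene carbon to a nitrogen. No new bond joins atoms that were apart in the reactant; the rest of the change is a shift of bond order along bonds already there. N2-N1 rises to a triple bond, and the two nitrogens leave as dinitrogen. C8-C9 rises to a double bond. C3-C6 rises to a double bond. C9-C3 drops to a single bond.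

What is left of the ring is an open chain of four carbons, C8, C9, C3, C6 in that order, with a double bond at each end and a single bond in the middle. C8 and C6 are now its two methylene ends. C9 still bears the chlorine and C3 still bears the isopropoxy group, so both groups stand on the inner carbons of the diene. The two sides of the ring differ as drawn: C8-N1 has the chlorine-bearing C9 next to C8, and C6-N2 has the oxygen-bearing C3 next to C6.

A bond's progress is the share made of its change in Wiberg bond order from end to end of the path; the energies, electronic, in the gas phase, at B3LYP-D3(BJ)/def2-SVP, count from the minimum at the reactant end of the path. The barrier comes to 10.9 kcal/mol, the reaction energy to -34.8 kcal/mol. The saddle point in numbers: C8-N1 1.77 Å (bond order 0.63) and C6-N2 1.87 Å (bond order 0.58). The 274 steps of its class, computed alike, have a median of 38% for how far the two breaking bonds have come at the saddle point, and eight of ten lie between 35% and 41%; here it is 37% on the mean: this step lies inside that span. Up to a reaction energy of -31.5 kcal/mol, their median, these steps make up the more downhill half, with saddle points at a median of 38%; the other half at 39%: within a point of each other: in this class the two halves do not part; this step is of the more downhill half. Beside two other classes computed alike, from the most downhill on, each with its median reaction energy and the median of how far the bonds have come at its saddle points: this step's own class, 274 steps: -31.5 kcal/mol, 38%; 2,117 steps of the kind a Claisen-type [3,3]-sigmatropic rearrangement of an allyl vinyl or allyl aryl ether, sulfide or amine: -16.3 kcal/mol, 44%; 46 steps of the kind a 1,3-shift of a silyl group from nitrogen to oxygen: +9.2 kcal/mol, 51%. On a next step of this step's class allow for 3 points to either side of the class's median: eight of ten or more of its steps lie within that.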